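Look at the reaction as drawn and ask which bonds have to be made and which have to be broken: `N#CC[N:4]=[N+:6]=[N-:9].CS[C:3]#[C:7]C>>CS[c:3]1[n:4](CC#N)[n:6][n:9][c:7]1C`. Two bonds form, N4-C3 and N9-C7. And which bonds break? As drawn, none does: N4 stays joined to N6, N6 stays joined to N9, and C3 stays joined to C7.

What are the two molecules? The azide `N#CC[N:4]=[N+:6]=[N-:9]` has a chain of three nitrogens, N4, N6 and N9, drawn with a positive charge on N6 and a negative charge on N9. The alkyne `C[C:7]#[C:3]SC` has its triple bond between C3 and C7. As drawn, from left to right, this step is a 1,3-dipolar cycloaddition of an azide to an alkyne.

Now take the reacting atoms one at a time. What does each of them carry? N4 bears a methylene group, and that methylene carries a cyano group. So the cyano carbon stands one atom away from N4, in the azide and in the product alike. N6 and N9 bear no substituent. On the alkyne, C3 bears a sulfur, and that sulfur carries a methyl group. C7 bears a methyl group directly. You therefore have two different ends on the azide and two different ends on the alkyne.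

Which end meets which? Read it off the labels. N4, the nitrogen with the methylene group, bonds to C3, the carbon with the sulfur. N9, the bare end of the azide, bonds to C7, the carbon with the methyl group. In the product `CSc1c(C)nnn1CC#N` the sulfur and the methylene group therefore sit on neighbouring ring atoms.

Walk round that ring and you count five atoms, three nitrogens and two carbons. The sequence runs C3, N4, N6, N9, C7 and back to C3. The formal charges of the azide are gone from the drawing of the product. What about the remaining groups? The cyano group, the methylene group, the two methyl groups and the sulfur hold no bond that is on the list of changes. That leaves the three old bonds of the reacting atoms. N4-N6 and N6-N9 are drawn as double bonds in the azide and C3-C7 as a triple bond in the alkyne, and in the product all are bonds of the ring.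

A bond's progress is the share made of its change in Wiberg bond order from end to end of the path; the energies, electronic, in the gas phase, at B3LYP-D3(BJ)/def2-SVP, count from the complex of the two partners. The barrier comes to 21.6 kcal/mol, the reaction energy to -66.7 kcal/mol. At the saddle point N4-C3 measures 2.23 Å (bond order 0.25) and N9-C7 measures 2.15 Å (bond order 0.30). 22%: so far, on the mean, the two forming bonds have come at the saddle point; over 145 steps of the class, computed alike, the median is 22%, and the middle eight tenths run from 21% to 24%: this step lies at that median. Of these steps the half with a reaction energy of -66.6 kcal/mol or under has its saddle points at a median of 21%, the other half at 22%: within a point of each other: in this class the two halves do not part; this step is of the more downhill half. Its class beside two others computed alike, in the order of their median reaction energies; each gives that median and the median of how far the bonds have come at the saddle points: this step's class, 145 steps: -66.6 kcal/mol, 22%; a 1,3-dipolar cycloaddition of a nitrone to an alkene, 415 steps: -20.9 kcal/mol, 39%; a Cope rearrangement, 509 steps: -2.0 kcal/mol, 49%. In this step's class the bonds have come within 2 points of the class's median in eight of ten or more of the steps: so much to allow for on a next step of the class.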